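On the triazine `FC(F)[c:2]1nc[cH:7][n:8][n:9]1`, C2 bears a difluoromethyl group and C7 a hydrogen. On the alkyne `[CH:4]#[C:5]c1cccc([N+](=O)[O-])c1`, C5 bears a phenyl ring with a nitro group meta to it, and C4 bears a hydrogen. The step as drawn is `FC(F)[c:2]1nc[cH:7][n:8][n:9]1.O=[N+]([O-])c1cccc([C:5]#[CH:4])c1>>O=[N+]([O-])c1cccc(-[c:5]2[c:2](C(F)F)nc[cH:7][cH:4]2)c1.[N:8]#[N:9]`.

As drawn, from left to right, this step is a Diels-Alder reaction of a triazine or pyridazine with an alkyne in which dinitrogen leaves in the same kinetic step.

From the saddle point the path followed at this level leads down to the aromatic ring and dinitrogen and passes the bicyclic adduct's geometry without stopping at a minimum.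

What are the molecules on the left? The triazine is a six-membered ring holding three nitrogen atoms, N8 and N9 among them, with the third unlabelled. The alkyne has its triple bond between C5 and C4, at the end of the chain.

What are the molecules on the right? One is `O=[N+]([O-])c1cccc(-c2cccnc2C(F)F)c1`, a pyridine whose single ring nitrogen is the unlabelled nitrogen of the triazine. The other is `[N:8]#[N:9]`, dinitrogen, made of N8 and N9.

Which bonds are new? Two bonds form, C2-C5 and C7-C4. They tie the two alkyne carbons to the two triazine carbons and close the six-membered ring of the pyridine. The two substituted carbons meet in C2-C5, which puts the difluoromethyl group and the nitrophenyl group on neighbouring ring atoms. The two hydrogen-bearing carbons meet in C7-C4.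

Which bonds are gone? Two bonds break, C2-N9 and N8-C7, and these are the bonds that hold N8 and N9 in the triazine.

What becomes of the bonds in between? N9-N8 is a ring bond of the triazine on the left and the triple bond of dinitrogen on the right. C5-C4 is a triple bond on the left and a ring bond of the pyridine on the right.

Throughout this class two molecules become two others; the two reaction energies told here are taken between the separate, relaxed molecules of the two sides, as the product side's energy less the reactant side's; the level is B3LYP-D3(BJ)/def2-SVP in the gas phase, for geometries and harmonic frequencies too.

This step's reaction energy is -100.9 kcal/mol in electronic energy and -100.0 kcal/mol with zero-point energy: a correction of +0.9 kcal/mol.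

Zero-point energy is what vibrations hold even at absolute zero: the correction is the product side's zero-point energy less the reactant side's.

Class aside, over 2,071 computed steps in which two molecules become two others, none larger than 23 non-hydrogen atoms, the median correction is +1.2 kcal/mol, four in five from -0.2 kcal/mol to +1.8 kcal/mol; for a similar step of a class not counted here: add 1.2 kcal/mol to its electronic reaction energy; margin 1.4 kcal/mol. A step run backwards has the opposite correction, though, so that estimate holds only for steps like those counted.

Narrowed to this class (156 counted steps) the median correction is +1.0 kcal/mol and four in five fall between +0.6 kcal/mol and +1.4 kcal/mol; the step told here stands inside that range.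

For a further step of the class: add 1.0 kcal/mol to its electronic reaction energy to obtain the one with zero-point energy; margin 0.4 kcal/mol (how far that range reaches from its median); the two margins come from how far the corrections scatter; the error of the level itself is in neither.

For this step the count of molecules alone leads to -99.7 kcal/mol, the calculation to -100.0 kcal/mol: a gap of 0.3 kcal/mol, inside the count's margin of 1.4 kcal/mol.

Worked with the class's median, -100.9 kcal/mol plus 1.0 kcal/mol comes to -99.9 kcal/mol, 0.1 kcal/mol from the computed -100.0 kcal/mol, inside the class's margin of 0.4 kcal/mol; here the class's rule comes nearer.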